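`[N-:5]=[N+:7]=[N-:8].C[S+:6](C)[CH2:9]C1CC1`

The question is how high the barrier of this step is, and on which choices that figure depends. S6 carries a formal positive charge and bears two methyl groups and the methylene carbon C9. C9 stands next to a three-membered cyclopropyl ring. N5 is a terminal nitrogen of the azide anion, with a formal negative charge, N7 is its central atom and N8 its other end. The step as drawn is `[N-:5]=[N+:7]=[N-:8].C[S+:6](C)[CH2:9]C1CC1>>C1CC1[CH2:9][N:5]=[N+:7]=[N-:8].C[S:6]C`. The step drawn here, read from left to right, is a bimolecular nucleophilic substitution at an onium salt by an anion. N5-C9 forms and C9-S6 breaks. The products are the azide `[N-]=[N+]=NCC1CC1` and dimethyl sulfide `CSC`, and neither carries a net charge.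

From the structures one would expect an easy displacement. The forecaster reasoned that a positively charged sulfonium centre should be a very good leaving group. It expected approach from the back of a primary carbon to be easy. The forecaster expected ion pairing to lower the barrier somewhat and desolvation of the charges to raise it slightly. A step that turns an anion and a cation into two neutral molecules should also run clearly downhill. The forecaster argued that the new carbon-nitrogen bond would be stronger than the weak bond from carbon to the sulfonium sulfur. The release of the neutral sulfide was expected to add further driving force.

Now to the energies: here the level is ωB97M-V/def2-TZVP//B3LYP-D3(BJ)/ma-def2-SVP (with p functions on hydrogen) in a conductor-like polarizable continuum model of acetonitrile, energies are told in electronic energy and a barrier is measured from the separated molecules, save where something else is named; the geometries were optimised in that medium too. The calculation arrives at a barrier that comes to 19.5 kcal/mol in electronic energy above the separated molecules at ωB97M-V/def2-TZVP//B3LYP-D3(BJ)/ma-def2-SVP (with p functions on hydrogen) in a conductor-like polarizable continuum model of acetonitrile. On the height of this climb, the blind forecast of 21.0 kcal/mol for the barrier in electronic energy above the separated molecules at ωB97M-V/def2-TZVP//B3LYP-D3(BJ)/ma-def2-SVP (with p functions on hydrogen) in a conductor-like polarizable continuum model of acetonitrile lies 1.5 kcal/mol over the calculated value and counts as a hit.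

The next choice is the kind of energy. Zero-point energy enters first, with a barrier that comes to 18.5 kcal/mol in electronic energy with zero-point energy above the separated molecules at ωB97M-V/def2-TZVP//B3LYP-D3(BJ)/ma-def2-SVP (with p functions on hydrogen) in a conductor-like polarizable continuum model of acetonitrile. The enthalpy of activation is the enthalpy difference between the saddle point and the starting point, which adds zero-point energy, thermal energy and the pressure-volume term to the electronic difference. Its value appears as a barrier that comes to 18.9 kcal/mol in enthalpy above the separated molecules at ωB97M-V/def2-TZVP//B3LYP-D3(BJ)/ma-def2-SVP (with p functions on hydrogen) in a conductor-like polarizable continuum model of acetonitrile. Free energy with every mode treated as harmonic brings a barrier that comes to 26.4 kcal/mol in free energy (harmonic, 1 atm) above the separated molecules at ωB97M-V/def2-TZVP//B3LYP-D3(BJ)/ma-def2-SVP (with p functions on hydrogen) in a conductor-like polarizable continuum model of acetonitrile. The treatment of the low modes brings a barrier that comes to 27.5 kcal/mol in free energy (low modes after Grimme, 1 atm) above the separated molecules at ωB97M-V/def2-TZVP//B3LYP-D3(BJ)/ma-def2-SVP (with p functions on hydrogen) in a conductor-like polarizable continuum model of acetonitrile. The last choice of this kind is the standard state, and the molar one brings a barrier that comes to 25.6 kcal/mol in free energy (low modes after Grimme, 1 M) above the separated molecules at ωB97M-V/def2-TZVP//B3LYP-D3(BJ)/ma-def2-SVP (with p functions on hydrogen) in a conductor-like polarizable continuum model of acetonitrile. With harmonic modes, the same change brings a barrier that comes to 24.5 kcal/mol in free energy (harmonic, 1 M) above the separated molecules at ωB97M-V/def2-TZVP//B3LYP-D3(BJ)/ma-def2-SVP (with p functions on hydrogen) in a conductor-like polarizable continuum model of acetonitrile.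

So far every count has started from the separated molecules. The other starting point is the complex that the two partners form at the reactant end of the path. From that minimum the calculation places a barrier that comes to 25.4 kcal/mol in electronic energy above the complex of the two partners at ωB97M-V/def2-TZVP//B3LYP-D3(BJ)/ma-def2-SVP (with p functions on hydrogen) in a conductor-like polarizable continuum model of acetonitrile. In free energy the same zero yields a barrier that comes to 24.3 kcal/mol in free energy (low modes after Grimme, 1 atm) above the complex of the two partners at ωB97M-V/def2-TZVP//B3LYP-D3(BJ)/ma-def2-SVP (with p functions on hydrogen) in a conductor-like polarizable continuum model of acetonitrile. Counted from the complex of the two partners the barrier in electronic energy at B3LYP-D3(BJ)/ma-def2-SVP (with p functions on hydrogen) in a conductor-like polarizable continuum model of acetonitrile is 5.8 kcal/mol higher than counted from the separated molecules. One caution: in a basis of this size each partner borrows the other's basis functions once the two are close, which lowers the complex and the transition state by a few kcal/mol against the separated molecules (basis-set superposition).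

The path closes with a -10.1 kcal/mol reaction energy in electronic energy between the minima at the two ends of the path at B3LYP-D3(BJ)/ma-def2-SVP (with p functions on hydrogen) in a conductor-like polarizable continuum model of acetonitrile. The calculation also has a -10.2 kcal/mol reaction energy in electronic energy between the minima at the two ends of the path at ωB97M-V/def2-TZVP//B3LYP-D3(BJ)/ma-def2-SVP (with p functions on hydrogen) in a conductor-like polarizable continuum model of acetonitrile. The step shows a -13.8 kcal/mol reaction energy in electronic energy between the separate, relaxed molecules of the two sides at ωB97M-V/def2-TZVP//B3LYP-D3(BJ)/ma-def2-SVP (with p functions on hydrogen) in a conductor-like polarizable continuum model of acetonitrile. The blind forecast of -26.0 kcal/mol for the reaction energy in electronic energy between the separate, relaxed molecules of the two sides at ωB97M-V/def2-TZVP//B3LYP-D3(BJ)/ma-def2-SVP (with p functions on hydrogen) in a conductor-like polarizable continuum model of acetonitrile lies 12.2 kcal/mol under the calculated value.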